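`C1CC1[N+:8](=[CH2:9])[O-:5].CN(C)C(=O)C[C:2]#[CH:7]`

A ring of five reacting atoms, C9, N8, O5, C7 and C2, stands at the saddle point of the step `C1CC1[N+:8](=[CH2:9])[O-:5].CN(C)C(=O)C[C:2]#[CH:7]>>CN(C)C(=O)C[C:2]1=[CH:7][O:5][N:8](C2CC2)[CH2:9]1`. As drawn, from left to right, this step is a 1,3-dipolar cycloaddition of a nitrone to an alkyne. The first reactant, `[CH2:9]=[N+:8]([O-:5])C1CC1`, has a methylene end, C9, doubly bonded to the positively charged N8; that nitrogen also carries O5, with its negative charge, and a cyclopropyl group. The second reactant, `[CH:7]#[C:2]CC(=O)N(C)C`, is a terminal alkyne: C7 bears the hydrogen, and C2 bears a methylene link to the dimethylamide group. Reading across the arrow shows what must change. Two bonds form, C9-C2 and O5-C7. C9-N8 drops to a single bond, and the C2-C7 triple bond becomes a double bond in the product, `CN(C)C(=O)C[C:2]1=[CH:7][O:5][N:8](C2CC2)[CH2:9]1`. There N8 still holds the cyclopropyl group, and C2 still holds the methylene link to the dimethylamide group.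

The saddle point and the minima on both sides were optimised at B3LYP-D3(BJ)/def2-SVP, and every other level here is a single point on those structures. What does each of the other levels do to the barrier of this one saddle point? How high does that barrier stand at each level? And what becomes of the reaction energy from level to level? Here the level is B3LYP-D3(BJ)/def2-SVP in the gas phase, energies are told in electronic energy and a barrier is measured from the separated molecules, save where something else is named.

Taking the basis set first, going from B3LYP-D3(BJ)/def2-SVP to B3LYP-D3(BJ)/def2-TZVP//B3LYP-D3(BJ)/def2-SVP, in electronic energy in the gas phase, raises the barrier, counted from the separated molecules, by 5.1 kcal/mol. A further level brings in another functional, and going from B3LYP-D3(BJ)/def2-SVP to M06-2X/def2-TZVP//B3LYP-D3(BJ)/def2-SVP, in electronic energy in the gas phase, raises the barrier, counted from the separated molecules, by 6.7 kcal/mol. The barriers themselves come next, beginning at the level of the geometry. The calculation assigns the step a 7.7 kcal/mol barrier in electronic energy above the separated molecules at B3LYP-D3(BJ)/def2-SVP in the gas phase. Next stands a 12.8 kcal/mol barrier in electronic energy above the separated molecules at B3LYP-D3(BJ)/def2-TZVP//B3LYP-D3(BJ)/def2-SVP in the gas phase. The series closes with a 14.4 kcal/mol barrier in electronic energy above the separated molecules at M06-2X/def2-TZVP//B3LYP-D3(BJ)/def2-SVP in the gas phase.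

Now the whole step, from the two reactants to the product, in the same order of levels. For this step the computed structures yield a -50.6 kcal/mol reaction energy in electronic energy between the separate, relaxed molecules of the two sides at B3LYP-D3(BJ)/def2-SVP in the gas phase. Beside it stands a -43.2 kcal/mol reaction energy in electronic energy between the separate, relaxed molecules of the two sides at B3LYP-D3(BJ)/def2-TZVP//B3LYP-D3(BJ)/def2-SVP in the gas phase. The series closes with a -48.0 kcal/mol reaction energy in electronic energy between the separate, relaxed molecules of the two sides at M06-2X/def2-TZVP//B3LYP-D3(BJ)/def2-SVP in the gas phase.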